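Which bonds have to be made and broken between the labelled atoms of the reaction `Clc1ccc([C:7]#[N+:2][S-:9])cc1.CO[CH:4]=[CH2:1]>>CO[C@@H:4]1[S:9][N:2]=[C:7](c2ccc(Cl)cc2)[CH2:1]1`?

The step drawn here, read from left to right, is a 1,3-dipolar cycloaddition of a nitrile sulfide to an alkene.

The bonds to be made are C7-C1 and S9-C4, and no bond has to be broken outright. C1-C4 drops to a single bond. C7-N2 is triple as drawn in the reactant and double as drawn in the product. The nitrile sulfide is a linear chain of C7, N2 and S9, with a formal positive charge on N2 and a formal negative charge on S9. A para-chlorophenyl ring sits on C7. The alkene is methyl vinyl ether: C4 bears the methoxy group and one hydrogen, and C1 is a methylene end with two hydrogens. The methylene end joins C7, and the carbon bearing the methoxy group joins S9. The product carries no formal charge and is a five-membered ring, running S9, N2, C7, C1, C4. In it, C4 is a stereocentre, drawn as a single enantiomer, and holds the methoxy group, one hydrogen, S9 and C1.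

The structures are the gas-phase ones throughout, and a solvent model is laid on them in single-point calculations; each barrier stands above the separated molecules; the level is B3LYP-D3(BJ)/def2-SVP throughout, and the kind of energy is electronic. This step's barrier is 3.6 kcal/mol in the gas phase and 4.5 kcal/mol in a conductor-like polarizable continuum model of toluene: a change of +0.9 kcal/mol. Taking the 570 counted steps of the class together, a median shift of +1.4 kcal/mol is found, and a span of +0.9 kcal/mol to +2.3 kcal/mol for eight of ten; this step belongs to those counted and lies at the lower edge of that span. For a further step that belongs to this class, the barrier in the conductor-like model of toluene is estimated as the one in the gas phase plus 1.4 kcal/mol, in most cases within 0.9 kcal/mol, the span's greatest distance from the median; no error of a continuum model is in that margin, only the spread of the shift; at 0.9 kcal/mol the margin is over half of the median's 1.4 kcal/mol: the rule says which way the barrier shifts rather than how far. This step's barrier by the rule is 3.6 kcal/mol plus 1.4 kcal/mol, which is 5.0 kcal/mol, while the conductor-like model of toluene gives 4.5 kcal/mol, a distance of 0.5 kcal/mol, inside the margin; the barrier in the gas phase, left as it is, lies 0.9 kcal/mol from the value computed in the conductor-like model of toluene.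

How often such an estimate holds was counted on some computed cases of the class; for further cases it may hold less often.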